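`CO[C:7](=[CH2:4])[N-:1][N+:8]#[C:5]c1ccccc1F`

One thing separates our two structures: the aryl group on C5 is 2-fluorophenyl in one member and 4-fluorophenyl in the other. Let us put the 2-fluorophenyl reaction on the board: `CO[C:7](=[CH2:4])[N-:1][N+:8]#[C:5]c1ccccc1F>>CO[C:7]1=[N:1][N:8]=[C:5](c2ccccc2F)[CH2:4]1`. Its partner starts from `C=C([N-][N+]#Cc1ccc(F)cc1)OC`, and every other atom is drawn alike.

Now we walk along the open chain. C4 is the methylene end, C7 carries the methoxy group, then come N1 and N8, and C5 closes the chain with its aryl group. One bond forms as drawn, C5-C4, and the product `CO[C:7]1=[N:1][N:8]=[C:5](c2ccccc2F)[CH2:4]1` has a five-membered ring. In that ring N1-C7 rises to a double bond, C7-C4 drops to a single bond and C5-N8 drops from a triple to a double bond.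

Where does the change sit? C5 is an atom that gains a bond. The fluorine stands on the aryl ring that C5 carries, off the reacting atoms: in the 2-fluorophenyl member its ring carbon is next to the one bonded to C5, and in the 4-fluorophenyl member its ring carbon is opposite that one.

That leaves us some questions. What does this shift of one atom around the ring do to the barrier? How long is the new bond at each saddle point, and how far has it come? Where does each step end?

We need energies now: energies are given in electronic energy at ωB97M-V/def2-TZVP//B3LYP-D3(BJ)/def2-SVP in the gas phase and a barrier is counted from the reactant at its lowest located minimum, unless something else is named. In the calculation, from the 4-fluorophenyl member to the 2-fluorophenyl member the barrier in electronic energy above the reactant at its lowest located minimum at ωB97M-V/def2-TZVP//B3LYP-D3(BJ)/def2-SVP in the gas phase goes up by 1.2 kcal/mol, from 11.5 kcal/mol to 12.7 kcal/mol.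

Let us look at the two transition states, and for that we fix our terms: bond orders are Wiberg bond orders in the IAO basis, at B3LYP-D3(BJ)/def2-SVP. The bond to ask about is C5-C4, the new bond on the atom that carries the aryl group. On this bond, the two members are about the same in the C5-C4 distance and the share of its change in bond order that C5-C4 has made, all at the transition state. As for the place of the saddle point along the path, the transition state is early in both members.

Next we go to the far end of the path, the two ring products. Here the reaction energy in electronic energy between the reactant and the product, each at its lowest located minimum at ωB97M-V/def2-TZVP//B3LYP-D3(BJ)/def2-SVP in the gas phase for the 4-fluorophenyl member, -56.0 kcal/mol, and that for the 2-fluorophenyl member, -56.8 kcal/mol, are about the same.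

We close on the barriers once more: the barrier in electronic energy above the reactant at its lowest located minimum at B3LYP-D3(BJ)/def2-SVP in the gas phase for the 2-fluorophenyl member, 15.9 kcal/mol, is higher than that for the 4-fluorophenyl member, 14.6 kcal/mol.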